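Take the step as drawn: `[CH2:9]=[S+:2][O-:8].C[C:6]#[C:3]c1c(F)c(F)c(F)c(F)c1F>>C[C:6]1=[C:3](c2c(F)c(F)c(F)c(F)c2F)[CH2:9][S:2][O:8]1`. What sits at the reacting atoms? Start with the small partner, `[CH2:9]=[S+:2][O-:8]`. Its carbon, C9, carries two hydrogens and nothing else, a bare methylene end. C9 is double-bonded to S2, and S2 carries O8. S2 bears a formal positive charge and O8 a formal negative one. Beyond those two hydrogens, the chain of C9, S2 and O8 carries no substituent at all.

Now turn to the other partner, `C[C:6]#[C:3]c1c(F)c(F)c(F)c(F)c1F`. Its triple bond joins C6 and C3, and you can see at once that the two ends differ. C6 carries a methyl group. C3 carries a phenyl ring with fluorine on all five of its free positions, and the ring carbon bonded to C3 has a fluorine-bearing carbon on either side.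

The step drawn here, read from left to right, is a 1,3-dipolar cycloaddition of a sulfine (a thiocarbonyl oxide) to an alkyne.

Which atoms meet? Read the labels across the arrow to the product, `C[C:6]1=[C:3](c2c(F)c(F)c(F)c(F)c2F)[CH2:9][S:2][O:8]1`. Two bonds form: C9-C3 and O8-C6. The methylene end C9 goes to the carbon with the fluorinated ring, and O8 goes to the carbon with the methyl group. C9-S2 drops to a single bond. C3-C6, a triple bond on the left, is drawn as a double bond on the right. The formal charges on S2 and O8 are gone from the drawing of the product.

Does anything come apart? Nothing does: each link between atoms on the left is still there on the right. Follow the ring in the product: C6, C3, C9, S2, O8 and back to C6, five atoms. And the groups? The methyl group stays on C6, which now also holds O8. The fluorinated ring stays on C3, which now also holds C9. C9 keeps its two hydrogens and stands between C3 and S2.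

At the saddle point the reacting atoms form a ring of five atoms, with C9-C3 and O8-C6 as the two bonds in the making. Now follow the path from that saddle point down to both ends. How far along it do these two bonds stand?

How far a bond has come means the share that it has made of its change in Wiberg bond order between the path's two ends; energies are electronic, at B3LYP-D3(BJ)/def2-SVP, in the gas phase, counted from the complex of the two partners. 20.3 kcal/mol up to the saddle point, -56.7 kcal/mol from end to end of the path. The saddle point in numbers: C9-C3 2.26 Å (bond order 0.32) and O8-C6 2.15 Å (bond order 0.29). On the mean the two forming bonds have come 29% of their way at the saddle point; the 405 steps of its class computed alike show a median of 30%, eight of ten between 28% and 31%: this step lies at the lower edge of that span, within a point of its end. Cut in two at their median reaction energy, -57.5 kcal/mol, these steps stand so: the more downhill half has its saddle points at a median of 29%, the other half at 30%: within a point of each other: in this class the two halves do not part; this step is of the less downhill half. Beside two other classes computed alike, from the most downhill on, each with its median reaction energy and the median of how far the bonds have come at its saddle points: this step's own class, 405 steps: -57.5 kcal/mol, 30%; 32 steps of the kind a cycloreversion of a primary ozonide to a carbonyl oxide and a carbonyl compound: -10.1 kcal/mol, 54%; 34 steps of the kind a Nazarov cyclisation: -2.8 kcal/mol, 45%. On a next step of this step's class allow for 2 points to either side of the class's median: eight of ten or more of its steps lie within that. The def2-SVP basis is too small for the bonds of oxidised sulfur. With the geometries unchanged, a better level, ωB97M-V/def2-TZVP, gives this step a barrier of 27.1 kcal/mol and a reaction energy of -47.8 kcal/mol. At ωB97M-V/def2-TZVP the median reaction energy for this step's class would be about -50 kcal/mol in place of -57.5 kcal/mol.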